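Good morning, and start with the drawing in front of you: `O=[C:9]=[C:2](F)F.CC(C)[C:5]#[CH:6]>>CC(C)[C:5]1=[CH:6][C:9](=O)[C:2]1(F)F`. Take the ketene partner, `O=[C:9]=[C:2](F)F`. Here C9 carries the oxygen, and C2, its neighbour, carries two fluorine atoms. Now the alkyne partner, `CC(C)[C:5]#[CH:6]`. C5 carries the isopropyl group, and C6, at the other end of the triple bond, carries a hydrogen. You can read all of that off the structures, and you can read off the result as well: `CC(C)[C:5]1=[CH:6][C:9](=O)[C:2]1(F)F`. The step drawn here, read from left to right, is a [2+2] cycloaddition of a ketene with an alkyne to a cyclobutenone.

Now count what has to change. C2-C5 forms, joining the fluorinated carbon to the carbon with the isopropyl group. C9-C6 forms, joining the carbon with the oxygen to the carbon with the hydrogen. C2-C9 drops to a single bond. C6-C5 drops from triple to double. The ring in the drawn product has four members.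

What the drawing leaves open is how these two new bonds come about along the path, and at which energies. For that you need the calculation. Unless something else is named, barriers are counted from the complex of the two partners and given in electronic energy, in the gas phase, at B3LYP-D3(BJ)/def2-SVP. The charges are IAO charges and the bond orders are of Wiberg's kind, in the IAO basis.

Keep your eye on C2-C5 and C9-C6 now: the point at 2% of the stretch of the path in which the bonds change has an electronic energy at B3LYP-D3(BJ)/def2-SVP in the gas phase of 3.3 kcal/mol above the complex of the two partners, with 2.94 Å for C2-C5 (bond order 0.02), 2.41 Å for C9-C6 (0.11).

Where does the transition state lie? The transition state lies at 18% of the stretch of the path in which the bonds change. How high is it? The calculation gives a 6.1 kcal/mol barrier at B3LYP-D3(BJ)/def2-SVP in the gas phase, in electronic energy, above the complex of the two partners. Beside it stands an 8.4 kcal/mol barrier at ωB97M-V/def2-TZVP//B3LYP-D3(BJ)/def2-SVP in the gas phase, in electronic energy, above the complex of the two partners. How far have the two forming bonds come at that saddle point? At the transition state the two forming bonds stand, on average, at 21% of their change in bond order; under 40% counts as early and over 60% as late, so it is early; the per cent of the stretch measures something else, the place on the way.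

Now you can ask about the two new bonds side by side. Do they change together or one after the other? Along the path C2-C5 lags behind C9-C6. How far apart do they run? C9-C6 has made half of its change by 23% of the stretch of the path in which the bonds change, and C2-C5 has made half of its change by 62% of that stretch. The path runs in two stages through a single transition state, with no minimum between them.

Now look at C2-C5, which joins the carbon with the two fluorine atoms to the carbon with the isopropyl group, and at C9-C6: the point at 50% of the stretch of the path in which the bonds change has an electronic energy at B3LYP-D3(BJ)/def2-SVP in the gas phase of 0.9 kcal/mol below the complex of the two partners, with 2.46 Å for C2-C5 (bond order 0.34), 1.56 Å for C9-C6 (0.82).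

From the point at 50% of that stretch the energy has 69.6 kcal/mol yet to fall to the minimum at the product end of the path. For the step you get a reaction energy of -70.5 kcal/mol at B3LYP-D3(BJ)/def2-SVP in the gas phase, in electronic energy, between the minima at the two ends of the path.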